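In `C[C:3]#[N+:4][CH2-:9].C[C@@H](Br)[CH:1]=[O:2]>>C[C@@H](Br)[C@H:1]1[C:3](C)=[N:4][CH2:9][O:2]1`, the groups at the reacting atoms can be read straight from the drawing. A methyl group sits on C3 of the nitrile ylide `[CH2-:9][N+:4]#[C:3]C`; C9 is a methylene end with a formal negative charge; N4, joined to C9 and by a triple bond to C3, has a formal positive charge. The partner `C[C@@H](Br)[CH:1]=[O:2]` is an aldehyde: C1 carries one hydrogen and a double bond to O2, and its neighbour is a stereogenic carbon bearing bromine and a methyl group. The step drawn here, read from left to right, is a 1,3-dipolar cycloaddition of a nitrile ylide to a carbonyl group. On the product side stands `C[C:3]1=[N:4][CH2:9][O:2][C@H:1]1[C@@H](C)Br`, a five-membered ring with one oxygen and one nitrogen atom. The new bonds are C3-C1 and C9-O2. C1-O2 drops to a single bond, and the triple bond of the ylide is now a carbon-nitrogen double bond. The product has no formal charges. C1 now bears O2, C3, one hydrogen and the bromine-bearing carbon, and is drawn as a stereocentre with a specified configuration. The energies are electronic, in the gas phase; reaction energies are differences between the separate, relaxed molecules of the two sides; one set of geometries, optimised at B3LYP-D3(BJ)/def2-SVP, serves both levels. For this step the calculation gives a reaction energy of -64.2 kcal/mol at M06-2X/def2-TZVP and of -65.8 kcal/mol at ωB97M-V/def2-TZVP: a shift of -1.6 kcal/mol. For this class (51 counted steps), shifts run from -1.8 kcal/mol to -1.0 kcal/mol in eight cases of ten, with a median of -1.4 kcal/mol; among those counted, this step lies inside that span. For a further step of this class, the reaction energy at ωB97M-V/def2-TZVP is estimated as the one at M06-2X/def2-TZVP less 1.4 kcal/mol, give or take 0.4 kcal/mol, as far as that span reaches from the median; the margin is on the shift between the two levels alone, not on how accurate either level is. Applied to this step, the rule turns -64.2 kcal/mol into -65.6 kcal/mol (less 1.4 kcal/mol); at ωB97M-V/def2-TZVP the calculation gives -65.8 kcal/mol; 0.2 kcal/mol apart, inside the margin.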